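What does each side of the step `C=C[N:4]=[N+:3]=[N-:5].c1cncc(C[C:2]#[CH:1])c1>>C=C[n:4]1[n:3][n:5][cH:1][c:2]1Cc1cccnc1` hold, and which bonds does it make? The step drawn here, read from left to right, is a 1,3-dipolar cycloaddition of an azide to an alkyne. In the azide `C=C[N:4]=[N+:3]=[N-:5]`, N4 carries a vinyl group. Along the chain of N4, N3 and N5, the drawing places a positive formal charge on N3 and a negative one on N5. In the alkyne `c1cncc(C[C:2]#[CH:1])c1`, C1 is the terminal carbon and carries a hydrogen, while C2 carries a methylene group that links it to a pyridine ring. The product `C=C[n:4]1[n:3][n:5][cH:1][c:2]1Cc1cccnc1` is one molecule, a triazole, whose five-membered ring holds three nitrogens and two carbons. Two bonds form, and none is drawn as breaking. The new bond N4-C2 joins the nitrogen bearing the vinyl group to the carbon bearing the methylene group. The new bond N5-C1 joins the terminal nitrogen of the azide to the carbon bearing the hydrogen. C2-C1, a triple bond in the alkyne, is a ring bond in the product. The product is drawn with no formal charge on N3 or N5. Throughout this class two molecules become one; the level is B3LYP-D3(BJ)/def2-SVP in the gas phase, for geometries and harmonic frequencies too; both reaction energies are taken between the separate, relaxed molecules of the two sides, the reactant side's energy being taken off the product side's. This step's reaction energy is -72.7 kcal/mol in electronic energy and -67.7 kcal/mol with zero-point energy: a correction of +5.0 kcal/mol. Zero-point energy is what vibrations hold even at absolute zero; one molecule made from two has more vibrations than the two had together. Whatever the class, over 22,029 computed steps in which two molecules become one, the largest with 28 non-hydrogen atoms, the correction has a median of +4.5 kcal/mol, and four in five lie between +3.4 kcal/mol and +5.6 kcal/mol; where no class is known, add 4.5 kcal/mol to the electronic reaction energy and keep a margin of 1.1 kcal/mol. That margin comes from the classes counted, most of them cycloadditions, and holds less often outside them. For the 427 steps counted in this class alone the correction has a median of +4.9 kcal/mol and spans +4.3 kcal/mol to +5.3 kcal/mol in four cases of five; the step told here stands inside that range. The class's rule gives a further step's reaction energy with zero-point energy as its electronic reaction energy plus 4.9 kcal/mol, give or take 0.6 kcal/mol, as far as that range reaches from the median; neither margin says how accurate a reaction energy is at this level: each measures the spread of the correction. Here the rule by the count of molecules yields -68.2 kcal/mol and the calculation -67.7 kcal/mol: a gap of 0.5 kcal/mol, inside that rule's margin of 1.1 kcal/mol. Worked with the class's median, -72.7 kcal/mol plus 4.9 kcal/mol comes to -67.8 kcal/mol, 0.1 kcal/mol from the computed -67.7 kcal/mol, inside the class's margin of 0.6 kcal/mol; on this step the class's rule is the closer of the two.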